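Student: how do I judge, from the drawings alone, how hard it is to put carbon dioxide into a carbon-oxygen bond?

Let us set it as a problem. The reaction is `O=[C:6]=[O:3].C=[CH:7][O:1]N>>C=[CH:7][O:3][C:6](=O)[O:1]N`. How high is the barrier, and where between the two sides does the transition state stand? For the convention: unless something else is named, an energy here is an electronic energy at B3LYP-D3/TZVP in the gas phase, and a barrier is counted from the separate reactants, each as the data set optimised it on its own. The energies are the RGD1 data set's own, at B3LYP-D3/TZVP; the set assigned the saddle point to this reaction with a trained classifier and reports no path followed from it at a DFT level; bond orders and charges are ours, at B3LYP-D3(BJ)/def2-SVP on the data set's geometries.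

Begin with the drawings. The reactants are carbon dioxide, `O=[C:6]=[O:3]`, and a vinyl ether whose oxygen carries an amino group, `C=[CH:7][O:1]N`. In the product, `C=[CH:7][O:3][C:6](=O)[O:1]N`, the carbon dioxide unit sits between the vinyl carbon and the oxygen that held it. Three bonds have to change. C6-O1 forms. C7-O3 forms. C7-O1 breaks. The atoms C7, O1, C6 and O3 are then joined in a ring of four atoms at the saddle point. The double bond C6-O3 drops to a single bond in the product.

Now the height. The forecaster reasoned that a ring of four reacting atoms gives poor orbital overlap, so the barrier should be large. It thought that the groups would do little to bring it down. The forecaster argued that substitution at the vinyl carbon would be costly and that carbon dioxide would have to bend. It expected no pull from the reaction energy either. The calculation gives a 68.2 kcal/mol barrier in electronic energy at B3LYP-D3/TZVP in the gas phase (above the separate reactants, each as the data set optimised it on its own). On the height, the blind forecast of 48.0 kcal/mol for the barrier in electronic energy at B3LYP-D3/TZVP in the gas phase (above the separate reactants, each as the data set optimised it on its own) came out 20.2 kcal/mol too low. For the balance between the two sides the calculation gives a reaction energy of 10.3 kcal/mol in electronic energy at B3LYP-D3/TZVP in the gas phase (between the molecules of the two sides, each as the data set optimised it on its own). The way back then has a reverse barrier of 57.9 kcal/mol in electronic energy at B3LYP-D3/TZVP in the gas phase (above the product as the data set optimised it on its own).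

Next the two new bonds. The forecaster judged that attack of O1 on C6 would be the easiest motion in the step. It therefore expected C6-O1 to be the more developed of the two, with C7-O3 longer at the reluctant vinyl carbon. At the saddle point the calculation finds C6-O1 at 1.51 Å and C7-O3 at 1.92 Å and C7-O1 at 1.84 Å at the transition state. On the bond to the carbon dioxide carbon, the forecast of 1.85 Å for C6-O1 came out 0.34 Å too long. On the bond to the vinyl carbon, the forecast of 2.05 Å for C7-O3 came out 0.13 Å too long, which counts as a hit.

Distances are one measure; shares of bond order are another. A word on definitions: charges are IAO charges and bond orders are Wiberg bond orders in the IAO basis, at B3LYP-D3(BJ)/def2-SVP on the data set's geometries. The calculation finds that the bond order of C7-O3 at the transition state, 0.41, is smaller than that of C6-O1, 0.71. On how far each has come: C6-O1 has made 67% of its change in bond order at the transition state, and C7-O3 has made 42% of its change in bond order. For the bond that breaks, C7-O1 has made 59% of its change in bond order. The calculation also gives a bond order of 1.39 for C6-O3. Comparing the two new bonds, at the transition state, C6-O1 is further along than C7-O3.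

Last, the position of the saddle point between the two sides. By the calculation, the three forming and breaking bonds have made 56% of their change in bond order on average at the transition state, and this is a central transition state.

In short: a barrier of 68.2 kcal/mol in electronic energy at B3LYP-D3/TZVP in the gas phase (above the separate reactants, each as the data set optimised it on its own); a central transition state.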